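`C[C@H]1Cc2o/c(=N/C3CCCCC3)sc2[C:3](=[O:1])C1.[IrH+:4]<-1<-2<-3<-4<-5(<-[cH]6[cH]4[cH]1[cH]3[cH-]62)[O:7]CC[NH:5]5C`

Our organic partner is a ketone. C3 carries O1 and belongs to a six-membered carbon ring with a methyl group on it, and that ring is fused to a five-membered ring holding oxygen and sulfur. C3 is bonded to the fused carbon that carries the sulfur, and the five-membered ring bears an imine whose nitrogen holds a cyclohexyl ring. Where is this ketone bound? The drawing gives it no bond to the iridium partner beside it. Let us put the step on the board.

`C[C@H]1Cc2o/c(=N/C3CCCCC3)sc2[C:3](=[O:1])C1.[IrH+:4]<-1<-2<-3<-4<-5(<-[cH]6[cH]4[cH]1[cH]3[cH-]62)[O:7]CC[NH:5]5C>>C[C@H]1Cc2o/c(=N/C3CCCCC3)sc2[C@@H:3]([OH:1])C1.[Ir+:4]1<-2<-3<-4<-5([O:7]CC[N:5]1C)<-[cH]1[cH]2[cH]3[cH]4[cH-]51`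

In kind, the step is a transfer of two hydrogens, one from iridium and one from nitrogen, to a carbonyl group. By the drawing, C3-H4 and O1-H5 form, and Ir4-H4 and N5-H5 break. OrbMol v2 (a neural network potential) produced both energies and geometries.

Now we read the metal partner. At the start Ir4 carries cyclopentadienyl and an amino alkoxide. A two-carbon chain joins O7 to N5, and N5 also carries a methyl group and H5, while H4 sits on Ir4. In the end form, N5 stays bonded to Ir4 as an amido nitrogen, O7 stays on the metal, and the organic partner has become a secondary alcohol with a drawn stereocentre at C3.

The drawing leaves us some questions. What charge does the whole carry? The whole is neutral, as the charges drawn on the metal and on its ring cancel. Do the partners stay apart? The two drawn molecules lie together as a single complex at the start and at the end. How do they sit against each other? The aromatic ring on C3 faces the ring ligand of Ir4, and the opposite arrangement was not computed. Do the two hydrogens travel in step? The hydride still bridges metal and carbon at the transition state, nearer to carbon, while the proton is on the move.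

Let us take the hydrogen leaving the metal first. In the first minimum Ir4-H4 is 1.59 Å, at the transition state 1.98 Å. C3-H4 is 1.21 Å at the saddle and 1.10 Å in the second minimum. Then we turn to its partner on nitrogen. In the first minimum N5-H5 is 1.02 Å, at the saddle point 1.15 Å. O1-H5 is 0.97 Å in the second minimum. No length is given for O1-H5 at the transition state, where the method is less sure. The angle N5-H5-O1 measures 170° at the saddle point. Next we look at the carbonyl unit itself. O1-C3 is 1.22 Å in the first minimum, 1.33 Å in the transition state and 1.42 Å in the second minimum. Finally we check the chelate on the metal. Ir4-N5 passes from 2.14 Å in the first minimum to 2.09 Å at the transition state and to 1.94 Å in the second minimum. Ir4-O7 moves from 2.05 Å in the first minimum to 1.97 Å at the saddle point and to 1.96 Å in the second minimum.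

Now we come to the energies. OrbMol v2 was fitted to ωB97M-V/def2-TZVPD; a small network trained at that level on like steps corrected its electronic energies. Zero-point energy is left out of the electronic energies, while a hydrogen moves in this step. Gas-phase electronic energy is meant, counted from the first minimum. We write down a barrier of 26.5 kcal/mol. One conformer and arrangement of the partners was followed, and a lower one may exist. Counted from the start, the final form is 11.6 kcal/mol higher.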